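Let us start with what the forecaster has on the board and what it lacks. It has the two drawn molecules, the list of bonds that change, and the question. It has no energy, no length, no bond order. We put the same drawing up: `C[C:4]#[N+:7][O-:3].O=C/[CH:5]=[CH:1]/c1ccco1>>C[C:4]1=[N:7][O:3][C@H:1](c2ccco2)[C@H:5]1C=O`. To name the players, partner A is `C[C:4]#[N+:7][O-:3]`, which bears O3, C4 and N7, and partner B is `O=C/[CH:5]=[CH:1]/c1ccco1`, which bears C1 and C5. Reading the drawing alone, C4-C5 forms and O3-C1 forms, so a five-membered ring with one nitrogen and one oxygen closes in the product. C5 carries the aldehyde group, and C1 carries the furyl ring. In the drawn product C5-C1 drops to a single bond, and C4-N7 drops from a triple to a double bond.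

Now the reasoning toward the guesses. The forecaster reasoned that the aldehyde group would pull electron density away from C5, which is probably mistaken, as in an enal that pull falls mainly on the far carbon, here C1. It thought that the furyl ring could steady positive character at C1. The forecaster mistook C4 for the nucleophilic end of the dipole, which in a nitrile oxide is the oxygen, so it expected C4 to reach for C5 with the tighter contact. The oxygen end was expected to approach C1 at a greater distance, since the furyl group should cushion the charge building there. On the barrier, the forecaster assumed that bending the dipole would cost little, and it argued that the conjugated enal should bring the frontier orbitals closer. The forecaster concluded that both new bonds would still be stretched at the saddle point and that the furyl ring would be untouched, so it expected a transition state on the reactant side of the path.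

We turn to the optimised saddle point, where the reacting atoms form a ring of five atoms, with the aldehyde's carbonyl group s-trans to the reacting double bond beside it. The carbon-carbon contact comes up as C4-C5 measuring 2.12 Å at the transition state. On that distance, the forecast of 2.20 Å for C4-C5 was 0.08 Å too long, which counts as a hit. At the other end of the dipole we find O3-C1 measuring 2.30 Å. The forecast of 2.50 Å for O3-C1 was 0.20 Å too long. For scale, the finished ring has C4-C5 measuring 1.52 Å at the product end of the path and O3-C1 measuring 1.47 Å.

Next question: how far along is the bonding itself? One convention before we go on: bond orders are Wiberg bond orders in the IAO basis and charges are IAO charges, at B3LYP-D3(BJ)/def2-SVP. At the saddle point, C4-C5 has made 34% of its change in bond order at the transition state, and O3-C1 has made 25% of its change in bond order. In the computed structure, on average the two forming bonds stand at 30% of their change in bond order. As to where on the path this saddle point sits, the blind forecast that the transition state would be early holds: this is an early transition state.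

What does it cost each molecule to get there? We need the energy convention now: barriers are counted from the separated molecules; unless something else is named they are given in enthalpy, in the gas phase, at ωB97M-V/def2-TZVP//B3LYP-D3(BJ)/def2-SVP. Splitting the climb into its parts, the 20.9 kcal/mol of electronic energy to distort partner A, the 5.1 kcal/mol of electronic energy to distort partner B and the electronic interaction energy of -19.7 kcal/mol between them add up to the barrier of 6.3 kcal/mol in electronic energy above the separated molecules at B3LYP-D3(BJ)/def2-SVP in the gas phase. At this level, bending the dipole, partner A, costs more than the forecaster assumed.

How high, finally, is the barrier? The answer depends on the functional we ask: keeping the structures of the saddle point and of the minima on both sides as B3LYP-D3(BJ)/def2-SVP gave them, the barrier in enthalpy above the separated molecules in the gas phase is 6.4 kcal/mol at B3LYP-D3(BJ)/def2-SVP, 11.7 kcal/mol at M06-2X/6-311+G(d,p), 14.1 kcal/mol at M06-2X/def2-TZVP, 8.8 kcal/mol at PBE0-D3(BJ)/def2-TZVP and 10.7 kcal/mol at ωB97M-V/def2-TZVP. We write down the value that counts for us, a barrier in enthalpy above the separated molecules at ωB97M-V/def2-TZVP//B3LYP-D3(BJ)/def2-SVP in the gas phase that comes to 10.7 kcal/mol. For the height of the climb, the blind forecast of 12.0 kcal/mol for the barrier in enthalpy above the separated molecules at ωB97M-V/def2-TZVP//B3LYP-D3(BJ)/def2-SVP in the gas phase was 1.3 kcal/mol too high, which counts as a hit.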